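Let us take this case from the forecaster's seat. What could it see? The two drawn structures, the bonds that change, the level and the medium. What could it not see? Any number of the calculation.

Here is the reactant, `[H]/N=[C:7]1/C=N[C:9](C)([O:4]C)[O:6]1`, and here is the product, `[H]/N=[C:7](/C=N\[C:9](C)=[O:6])[O:4]C`. Read them side by side. In the reactant a ring of five atoms holds both C7 and C9, with O6 between them, and C9 also carries a methyl group and the methoxy oxygen O4. In the product the ring is gone. C7-O4 forms, C7-O6 breaks, C9-O4 breaks, and C9-O6 rises to a double bond. The four reacting atoms C7, O6, C9 and O4 make a ring of four at the transition state.

How did the forecaster reason from that? The forecaster thought that a four-centre shift should be costly for its cramped geometry. It reasoned that the lone pairs on both oxygens could help, with O6 expected to give density toward C9 and O4 expected to reach for C7. The forecaster argued that the two nitrogens would spread out charge, so that the barrier should stay between moderate and high. The forecaster pictured O4 shared between its two carbons, and it reasoned that the two partial bonds to O4 should be of nearly matched length because both are of the same type. The forecaster concluded that the transition state would be central.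

Now the calculation, and geometry comes before energy. At the saddle point the calculation gives lengths of 1.96 Å for C7-O4 and 2.05 Å for C7-O6 and 1.74 Å for C9-O4 at the transition state. What do bond orders say about the same picture? A word on their meaning: the bond orders are of Wiberg's kind, in the IAO basis and the charges are IAO charges, at B3LYP-D3(BJ)/def2-SVP on the data set's geometries. On the methoxy oxygen, the calculation gives a C7-O4 bond order of 0.35 at the transition state and a C9-O4 bond order of 0.52. On how far each bond has come: C7-O4 stands at 33% of its change in bond order, C7-O6 stands at 71% of its change in bond order, and C9-O4 stands at 47% of its change in bond order. Over the three: on average the three forming and breaking bonds stand at 51% of their change in bond order.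

How high is the saddle point? A convention is needed here: what follows is electronic energy at B3LYP-D3/TZVP in the gas phase wherever nothing else is named, with each barrier counted from the reactant as the data set optimised it on its own. The saddle point and the energies, at B3LYP-D3/TZVP, come from the RGD1 data set, which assigned the saddle point to this reaction with a trained classifier and reports no path followed from it at a DFT level; ours, on the data set's geometries, are the bond orders and charges, at B3LYP-D3(BJ)/def2-SVP. The calculation gives a barrier of 66.1 kcal/mol in electronic energy at B3LYP-D3/TZVP in the gas phase (above the reactant as the data set optimised it on its own). For the two sides against each other it gives a reaction energy of 1.6 kcal/mol in electronic energy at B3LYP-D3/TZVP in the gas phase (between the molecules of the two sides, each as the data set optimised it on its own). For the back reaction it gives a reverse barrier of 64.5 kcal/mol in electronic energy at B3LYP-D3/TZVP in the gas phase (above the product as the data set optimised it on its own).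

That leaves the verdicts, item by item. On the forming bond: the blind forecast of 2.00 Å for C7-O4 at the transition state came out 0.04 Å too long, which counts as a hit. On the breaking bond to the same oxygen: the forecast of 1.95 Å for C9-O4 came out 0.21 Å too long. On the position of the saddle point: the blind forecast that the transition state would be central holds: the saddle point is central. On the height: the blind forecast of 31.0 kcal/mol for the barrier in electronic energy at B3LYP-D3/TZVP in the gas phase (above the reactant as the data set optimised it on its own) came out 35.1 kcal/mol too low.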